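What has to change in `CC(=O)[CH:3]=[N+:6]=[N-:7].C[C:8]#[C:5]C1OCCO1>>CC(=O)[C@H:3]1[N:6]=[N:7][C:5](C2OCCO2)=[C:8]1C`, and what does its barrier come to?

Two bonds have to be made, C3-C8 and N7-C5, while C3-N6 drops to a single bond and C8-C5 drops to a double bond. As drawn, from left to right, this step is a 1,3-dipolar cycloaddition of a diazo compound to an alkyne. In the diazo compound, C3, N6 and N7 stand in a row, with the formal positive charge on N6 and the formal negative charge on N7. C3 bears one hydrogen and an acetyl group, joined through its carbonyl carbon. The alkyne has two different ends. C8 bears a methyl group, and C5 bears a saturated five-membered ring with two oxygen atoms, attached through the carbon that lies between those oxygens. The drawing joins C3 to the methyl-bearing end and N7 to the other end. What is new in the product is a five-membered ring of C3, N6, N7, C5 and C8, with a stereocentre at C3 and with N6 and N7 free of formal charge.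

Gas phase, electronic energies, barriers from the complex of the two partners; the geometries come from B3LYP-D3(BJ)/def2-SVP. From B3LYP-D3(BJ)/def2-SVP to B3LYP-D3(BJ)/def2-TZVP this step's barrier goes from 23.9 kcal/mol to 24.6 kcal/mol: by +0.7 kcal/mol. The moves of 54 steps computed alike in its class have the median +0.7 kcal/mol; eight of ten of those steps lie between 0.0 kcal/mol and +1.2 kcal/mol: this step lies inside that span. For a next step computed alike expect the barrier at B3LYP-D3(BJ)/def2-TZVP within 0.7 kcal/mol of its barrier at B3LYP-D3(BJ)/def2-SVP plus the class's median: for eight of ten or more of the counted steps the allowance was enough. The bare distance between this step's two barriers is 0.7 kcal/mol; the median puts the sum at 24.6 kcal/mol, a distance of 0.0 kcal/mol: within the allowance. This step does not belong to the 54 steps counted.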